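A: Here is the structure: `[CH2:4]1[C@:3]([CH2:1]c2ccccc2)([CH:8]([OH:6])[C@:10]([CH2:9]c2ccccc2)([OH:7])[CH2:2][CH2:11]1)[OH:5]`. Start at the phenyl ring at one end. Its methylene, C1, leads to C3, a ring carbon that also carries the hydroxyl O5.

B: And C3 belongs to the saturated ring C8-C3-C4-C11-C2-C10.

A: Yes. Walking on from C3, we pass the plain methylenes C4, C11 and C2 and reach C10. That carbon holds the hydroxyl O7 and the methylene C9, which leads to the other phenyl ring. C8 completes the ring between C10 and C3, with the hydroxyl O6 and a single hydrogen.

B: The oxygens then sit on neighbouring carbons, C3, C8 and C10, and a benzyl group flanks C8 on each side. What does this ring do here?

A: No bond forms or breaks: this is a cyclohexane ring moving out of its chair. All of its atoms form the moving part. The neural network potential OrbMol v2 provided both energies and geometries.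

B: The drawing fixes the stereocentres but leaves the ring's shape open. Which way does each group point, and which shapes bound the step?

A: In the chair, O6 on C8 is axial, O5 on C3 is equatorial, C1 on C3 is axial, O7 on C10 is axial and C9 on C10 is equatorial. From the chair the ring goes over to a twist-boat.

B: Is this chair the lower of the pair?

A: Whether this chair is the lower of the two was not computed.

B: How does the ring's pucker change along the path?

A: The ring's puckering amplitude goes from 0.56 Å in the chair to 0.55 Å at the saddle point and to 0.75 Å in the twist-boat.

B: And the climb itself?

A: Energies are gas-phase electronic energy, measured from the first minimum, where nothing else is named. The ring makes a climb of 10.7 kcal/mol in electronic energy to the saddle point, and the same path carries a free energy barrier of 10.7 kcal/mol at 298 K (Grimme's treatment of low modes). The path was followed from one initial conformer.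

B: Where does the step finish in energy?

A: The end lies 4.7 kcal/mol above the start in electronic energy. In free energy at 298 K the end lies at 4.4 kcal/mol against the start.

B: What level of theory stands behind these numbers?

A: The potential was trained to match ωB97M-V with def2-TZVPD.

B: What awaits the ring on the way from the twist-boat?

A: The twist-boat faces a return barrier of 6.0 kcal/mol in electronic energy.

B: Does the path go on to the other chair?

A: The inverted chair lies beyond this step and was not computed.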